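`O=c1cc(N2CCN([CH2:4][C@H:3]3[CH2:7][CH2:1][C@@H:5]([OH:6])[CH2:2][CH2:8]3)CC2)sc2c([N+](=O)[O-])cc(C(F)(F)F)cc12`

The molecule joins a benzene ring, carrying a nitro group and a trifluoromethyl group, to a sulfur-containing ring with a ketone. That fused system bears a piperazine ring through a nitrogen, and the opposite nitrogen of the piperazine reaches through the methylene C4 to C3 of a cyclohexane ring, which carries the hydroxyl O6 on C5. The structure is `O=c1cc(N2CCN([CH2:4][C@H:3]3[CH2:7][CH2:1][C@@H:5]([OH:6])[CH2:2][CH2:8]3)CC2)sc2c([N+](=O)[O-])cc(C(F)(F)F)cc12`. The moving part is the ring C3-C8-C2-C5-C1-C7, in which C3 and C5 stand opposite each other. The step is a cyclohexane ring leaving its chair. The remaining rings are attached to this ring only through the side chain at C3. In the chair, C4 on C3 is equatorial and O6 on C5 is axial. The ring starts as a chair and ends as a twist-boat. We ran OrbMol v2, a neural network potential.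

Working from the drawing and the motion alone, the forecaster began with the cis relation of C3 and C5 and placed the barrier mainly in the ring itself, where adjacent bonds must pass through near-eclipsed torsions in a half-chair-like region. It then judged that the axial O6, with its mild gauche contacts to the axial hydrogens on its own face, gives up part of that strain as the ring flattens near C5, which would pull the barrier slightly under that of the bare ring. The side chain through C4, it reasoned, stays pseudo-equatorial and can avoid any crowded position, while the piperazine and the sulfur-containing bicyclic system lie far away and simply follow along. For the end state it took the usual gap between a twist-boat and a chair and trimmed it, as the axial hydroxyl loses its strain and both groups take roomy, nearly isoclinal positions. It also weighed the hydroxyl hydrogen reaching towards the piperazine nitrogen attached through C4, a contact that might stabilise the end state further, but the reach looked awkward and it counted only a small share.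

The calculation followed the ring along this step. The zero is the first minimum, the scale gas-phase electronic energy. The path from the chair crosses a saddle point 11.1 kcal/mol above the start. Only one starting conformer was followed. The second minimum sits 5.0 kcal/mol above the first. The same saddle point costs 6.1 kcal/mol for the reverse step. The total pucker of the ring is 0.56 Å in the chair, 0.57 Å at the saddle point and 0.78 Å in the twist-boat. The opposite chair lies beyond this step and was left out.

The forecast stands against these values as follows. On the barrier the forecaster said 10.0 kcal/mol, which is 1.1 kcal/mol too low. For end minus start the guess was 4.5 kcal/mol, 0.5 kcal/mol too low. The potential mimics ωB97M-V/def2-TZVPD.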